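Two bonds have to be made and one broken in `[C-:8]#[O+:4].CC(C)[C:1](=O)[NH2:7]>>CC(C)[C:1](=O)[C:8](=[O:4])[NH2:7]`. C1-C8 forms, C8-N7 forms, and C1-N7 breaks. Both new bonds go to C8, the carbon of `[C-:8]#[O+:4]`, and in `CC(C)[C:1](=O)[C:8]([NH2:7])=[O:4]` this atom stands between C1 and N7. C8-O4 is a triple bond as drawn in the reactant and a double bond as drawn in the product. The rest of `CC(C)[C:1]([NH2:7])=O` comes through as drawn: the isopropyl group and the carbonyl oxygen stay on C1, and N7 keeps its two hydrogens.

What do the reacting atoms look like on the way from one side to the other? At the saddle point three of the four labelled atoms form a ring, and a bond that changes lies outside it. That saddle point and the minima on both sides were optimised at B3LYP-D3(BJ)/def2-SVP in the gas phase. Every other level is then a single point on those structures.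

How far does the barrier of this step differ from level to level? Energies are given in electronic energy at B3LYP-D3(BJ)/def2-SVP in the gas phase, unless something else is named, and a barrier is counted from the separated molecules. Starting with a level that has the basis set of the geometry, going from B3LYP-D3(BJ)/def2-SVP to B3LYP/def2-SVP//B3LYP-D3(BJ)/def2-SVP, in electronic energy in the gas phase, raises the barrier, counted from the separated molecules, by 3.1 kcal/mol.

What happens at the two levels that share a different basis set? Going from B3LYP-D3(BJ)/def2-SVP to M06-2X/def2-TZVP//B3LYP-D3(BJ)/def2-SVP, in electronic energy in the gas phase, raises the barrier, counted from the separated molecules, by 6.7 kcal/mol. Then, with the other one, going from B3LYP-D3(BJ)/def2-SVP to ωB97M-V/def2-TZVP//B3LYP-D3(BJ)/def2-SVP, in electronic energy in the gas phase, raises the barrier, counted from the separated molecules, by 7.0 kcal/mol.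

That leaves the height itself. How high is the barrier at each of these levels, taken in the same order with the geometry's own level in front? Keeping the structures of the saddle point and of the minima on both sides as B3LYP-D3(BJ)/def2-SVP gave them, the barrier in electronic energy above the separated molecules in the gas phase is 55.5 kcal/mol at B3LYP-D3(BJ)/def2-SVP, 58.6 kcal/mol at B3LYP/def2-SVP, 62.1 kcal/mol at M06-2X/def2-TZVP and 62.4 kcal/mol at ωB97M-V/def2-TZVP.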